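What becomes of an acyl transfer from one oxygen to another when the group on the travelling carbon is exchanged? The 3-chlorophenyl member starts from `C/[C:9](=[CH:1]/[C:4](=[O:5])C(F)(F)F)[O:2][C:3](=O)c1cccc(Cl)c1`. Its ester carbon C3 is bound to O2, and O2 stands on C9, which also carries a methyl group. C9 is joined by a double bond to C1, and C1 leads on to C4, the carbonyl carbon that bears O5 and a trifluoromethyl group. In the step, O5-C3 forms and O2-C3 breaks. C4-C1 rises to a double bond, C9-O2 rises to a double bond, O5-C4 drops to a single bond and C1-C9 drops to a single bond. The product is `C[C:9](=[O:2])/[CH:1]=[C:4](\[O:5][C:3](=O)c1cccc(Cl)c1)C(F)(F)F`. The tert-butyl member, `C/[C:9](=[CH:1]/[C:4](=[O:5])C(F)(F)F)[O:2][C:3](=O)C(C)(C)C`, differs in one group: a tert-butyl group takes the place of the 3-chlorophenyl group on C3. The change sits directly on C3, the atom shared by the forming and the breaking bond.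

How high is the barrier in each member? How long are the two bonds at C3 at each saddle point, how evenly do they change, and where does each member end? For the energies, barriers are counted from the reactant at its lowest located minimum; unless something else is named they are given in electronic energy, in the gas phase, at ωB97M-V/def2-TZVP//B3LYP-D3(BJ)/def2-SVP. In the calculation, going from the tert-butyl member to the 3-chlorophenyl member raises the barrier in electronic energy above the reactant at its lowest located minimum at ωB97M-V/def2-TZVP//B3LYP-D3(BJ)/def2-SVP in the gas phase by 3.2 kcal/mol, from 14.6 kcal/mol to 17.8 kcal/mol.

The transition states can now be taken up bond by bond, and by bond order is meant the Wiberg bond order in the IAO basis, at B3LYP-D3(BJ)/def2-SVP. The new bond to C3 comes up for inspection with its length: O5-C3 at the transition state of the tert-butyl member, 1.82 Å, is longer than that bond at the transition state of the 3-chlorophenyl member, 1.78 Å. The bond being broken is the next to examine, and O2-C3 at the transition state of the tert-butyl member, 1.82 Å, is longer than that bond at the transition state of the 3-chlorophenyl member, 1.78 Å. Within each member the two lengths can be set against each other: O5-C3 at the transition state of the tert-butyl member, 1.82 Å, and O2-C3, 1.82 Å, are about the same, and O5-C3 at the transition state of the 3-chlorophenyl member, 1.78 Å, and O2-C3, 1.78 Å, are about the same. For the tert-butyl structure the calculation adds that at the transition state of the tert-butyl member, O5-C3 is less advanced than O2-C3. Setting the two members side by side, the two members are about the same in the share of its change in bond order that O5-C3 has made and the share of its change in bond order that O2-C3 has made, all at the transition state. As for the position on the path, the transition state is central in both members.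

Where does the step end? Between the relaxed molecules, the reaction energy in electronic energy between the separate, relaxed molecules of the two sides at ωB97M-V/def2-TZVP//B3LYP-D3(BJ)/def2-SVP in the gas phase for the tert-butyl member, -0.4 kcal/mol, and that for the 3-chlorophenyl member, 0.1 kcal/mol, are about the same.

And at the level used for the geometries? The barrier in electronic energy above the reactant at its lowest located minimum at B3LYP-D3(BJ)/def2-SVP in the gas phase for the tert-butyl member, 12.2 kcal/mol, is lower than that for the 3-chlorophenyl member, 15.8 kcal/mol.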